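`COc1ccccc1[C@@H:3]([CH3:5])[O:1][CH:8]=[O:6]`

Question: for the step drawn here, how far apart do the barriers from two kinds of calculation lie, where does that gap stand among steps of the same class, and what allowance does it leave for a next step of that class?

The reacting carbon C3 is a stereocentre as drawn and bears four groups: a hydrogen, a methyl group, an aromatic ring and the oxygen O1. The methyl carbon is C5, and H5 is one of its three hydrogens. The aromatic ring is a benzene ring with a methoxy group on the ring carbon next to the one that bears C3. O1 belongs to a formate ester: it is bonded to the formyl carbon C8, which bears one hydrogen and the carbonyl oxygen O6. The reaction as drawn is `COc1ccccc1[C@@H:3]([CH3:5])[O:1][CH:8]=[O:6]>>COc1ccccc1[CH:3]=[CH2:5].[O:1]=[CH:8][OH:6]`. The step drawn here, read from left to right, is an ester pyrolysis (syn elimination of an acid from a carboxylic or carbonic ester).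

One molecule, `COc1ccccc1[C@@H:3]([CH3:5])[O:1][CH:8]=[O:6]`, gives two, `[CH2:5]=[CH:3]c1ccccc1OC` and `[O:1]=[CH:8][OH:6]`. H5 passes from the methyl carbon to the carbonyl oxygen: H5-C5 breaks and H5-O6 forms. C3-O1 breaks as well, which parts the formate unit from the benzylic carbon. C5-C3 rises to a double bond. In the formate unit, O1-C8 rises to a double bond and C8-O6 drops to a single bond. New in the products are a vinyl group on the aromatic ring, with one hydrogen on C3 and two on C5, and the hydroxyl group of formic acid at O6. The methoxy group and the aromatic ring take no part in these changes. At the saddle point the reacting atoms C3, C5, H5, O6, C8 and O1 form a ring of six atoms.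

Geometries from B3LYP-D3(BJ)/def2-SVP; on them electronic energies in the gas phase, barriers from the reactant at its lowest located minimum. At B3LYP-D3(BJ)/def2-SVP this step's barrier is 43.0 kcal/mol, at ωB97M-V/def2-TZVP 49.2 kcal/mol: a move by +6.2 kcal/mol. Over 95 steps of the class, computed alike, that change has a median of +4.6 kcal/mol; its middle eight tenths run from +3.4 kcal/mol to +6.2 kcal/mol: this step lies at the upper edge of that span. Add the class's median to a barrier at B3LYP-D3(BJ)/def2-SVP: in eight of ten or more of these steps the sum lay within 1.6 kcal/mol of the barrier at ωB97M-V/def2-TZVP; on a next step of the class allow for as much. For this step the sum is 47.6 kcal/mol and the barrier at ωB97M-V/def2-TZVP 49.2 kcal/mol: 1.6 kcal/mol apart, within the allowance; taken as it is, the barrier at B3LYP-D3(BJ)/def2-SVP misses that at ωB97M-V/def2-TZVP by 6.2 kcal/mol; this step is one of the 95 steps counted.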